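Which bonds change when this ester comes apart, and what margin do I keep on the barrier of a step like it?

Read the drawing first: `C=[C:6](C)[CH2:5][C:4](=O)[O:9]C>>O=[C:4]=[CH2:5].C=[C:6](C)[O:9]C`. On the left, C4 is the carbonyl carbon of a methyl ester, bearing its carbonyl oxygen and O9, and O9 bears the methyl group. C4 is joined to the methylene carbon C5, and C5 is joined to C6, an alkene carbon that bears a methyl group and a double bond to a terminal methylene. The steps of one class all share one pattern of changing bonds between the same elements; in this step a carbon-oxygen bond forms, a carbon-carbon bond breaks, a carbon-oxygen bond breaks and a carbon-carbon single bond becomes a double bond; the members are steps that start from one molecule, taken from two public data sets and computed anew. The class takes in which changing bonds share an atom and leaves out all else in a structure; in size the members go up to 10 non-hydrogen atoms.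

One molecule gives two, and four atoms take part: C4, C5, C6 and O9. C4-O9 breaks, and C5-C6 breaks, which parts the carbon chain between C5 and C6. C6-O9 forms, and C5-C4 rises to a double bond. At the saddle point C4, C5, C6 and O9 form a ring of four atoms. New in the products are the double bond of the ketene `[CH2:5]=[C:4]=O`, where C4 now bears the carbonyl oxygen and C5 alone, and the carbon-oxygen bond of the enol ether `C=[C:6](C)[O:9]C`, where C6 now bears O9 in place of C5.

The two barriers told here count from the minimum at the reactant end of the path; in this class one molecule passes through the saddle point; all at B3LYP-D3(BJ)/def2-SVP in the gas phase, the geometries and harmonic frequencies too. At absolute zero the vibrations still hold energy, the zero-point energy; its change up to the saddle point corrects the electronic barrier. For this step the calculation gives 94.7 kcal/mol in electronic energy and 91.1 kcal/mol with zero-point energy: its correction is -3.6 kcal/mol. Among 325 steps of this class the correction runs from -4.3 kcal/mol to -2.0 kcal/mol in four cases of five, with -3.1 kcal/mol as its median; the step told here lies inside that range. With 3.1 kcal/mol taken off, the electronic barrier met the barrier with zero-point energy within 1.2 kcal/mol in at least four of five counted steps; the same serves for a further step of the class. On this step the rule predicts 91.6 kcal/mol, the calculation finds 91.1 kcal/mol, 0.5 kcal/mol away, inside the margin.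

How often such an estimate holds was counted on some computed cases of the class; for further cases it may hold less often.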